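`[H]/N=[C:3](/[N:4]=[C:5](C)C)[O:1]C`

Bonds to make and break, C5-O1 and C3-O1, in this single step: `[H]/N=[C:3](/[N:4]=[C:5](C)C)[O:1]C>>C[O:1][C:5](C)(C)[N:4]=[C:3]=N`. The bonds that change in this step: a carbon-oxygen bond forms, a carbon-oxygen bond breaks, a carbon-nitrogen single bond becomes a double bond and a carbon-nitrogen double bond becomes a single bond; the members of its class, steps that start from one molecule, drawn from a public data set and recomputed here, share this pattern. Of a structure only the changing bonds, and which of them have an atom in common, decide on membership; 9 non-hydrogen atoms is the largest member's size.

Note to self, reactant: an open chain of eight non-hydrogen atoms, neutral as drawn, built around C3. C3 has three neighbours, all of them heteroatoms: the methoxy oxygen O1, the chain nitrogen N4, and a terminal nitrogen that carries one hydrogen and is double-bonded to C3. N4 is singly bonded to C3 and doubly bonded to C5. C5 bears two methyl groups, and N4 is its only heteroatom neighbour. O1 is singly bonded to C3 and carries a methyl group. Read along the chain, O1 and C5 are separated by C3 and N4, and those four atoms are the whole reacting set. Now the changes: C3-O1 breaks and C5-O1 forms in the same step, C5-N4 drops to a single bond, and C3-N4 rises to a double bond. At the saddle point O1, C3, N4 and C5 form a ring of four atoms. The product is a carbodiimide, also neutral as drawn: C3 now bears just two double bonds, one to N4 and one to the terminal nitrogen, and C5 is a saturated carbon bearing O1, N4 and the two methyl groups.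

One level throughout, B3LYP-D3(BJ)/def2-SVP, geometries and harmonic frequencies included; 298.15 K, an ideal gas at 1 atm; in this class one molecule passes through the saddle point; each barrier is taken from the minimum at the reactant end of the path. To reach a free energy of activation the electronic barrier is corrected for zero-point energy, for thermal enthalpy and, through minus the temperature times its change, for entropy. This step's barrier is 48.6 kcal/mol in electronic energy and 46.8 kcal/mol in free energy: a correction of -1.8 kcal/mol. Four in five of 66 counted steps of the class show a correction from -2.9 kcal/mol to -0.5 kcal/mol, median -1.5 kcal/mol; this step's correction lies inside that range. On a further step of the class take 1.5 kcal/mol off the electronic barrier and keep a margin of 1.4 kcal/mol: that held in at least four of five counted steps. For this step the median correction gives 47.1 kcal/mol, the computed barrier 46.8 kcal/mol: a gap of 0.3 kcal/mol, inside the margin.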